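A nitro group and a cyclopropyl group sit on the two carbons next to the reacting atoms in this reaction: `O=[N+]([O-])[C@@H]1[C@H](C2CC2)[C@@H:8]2[CH:3]=[CH:4][C@H:5]1[C:2](=O)[O:9]2>>O=[C:2]=[O:9].O=[N+]([O-])[C@@H]1[C@H](C2CC2)[CH:8]=[CH:3][CH:4]=[CH:5]1`.

The step drawn here, read from left to right, is a retro-Diels-Alder loss of carbon dioxide from the bicyclic adduct of a 2-pyrone and an alkene.

The reactant is a cage of three six-membered rings built on two bridgehead carbons, C5 and C8, each carrying one hydrogen. Three bridges of two atoms each link them. One bridge is the carbon-carbon double bond between C3 and C4, with C3 bonded to C8 and C4 bonded to C5. The second is the lactone: C5 is bonded to the carbonyl carbon C2, C2 to the ring oxygen O9, and O9 to C8. The third is a saturated pair of carbons. The one bonded to C5 bears the nitro group, with its plus charge on nitrogen and minus charge on one oxygen; the one bonded to C8 bears the cyclopropyl group.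

Two bonds break, C5-C2 and C8-O9, and the whole lactone bridge comes away as one molecule of carbon dioxide. O9-C2 rises to a double bond, which gives C2 two double bonds to oxygen. C4-C3 drops to a single bond, and C5-C4 and C3-C8 each rise to a double bond. The new ring is a cyclohexadiene, with C8, C3, C4 and C5 as its conjugated diene; C5 and C8 are now alkene carbons bearing one hydrogen each.

Both barriers are electronic energies in the gas phase, counted from the reactant at its lowest located minimum, on geometries from B3LYP-D3(BJ)/def2-SVP. At B3LYP-D3(BJ)/def2-SVP this step's barrier is 30.7 kcal/mol, at ωB97M-V/def2-TZVP 37.6 kcal/mol: a move by +6.9 kcal/mol. Of its class 244 steps are computed alike: for them that move has a median of +6.9 kcal/mol, and eight of ten lie between +6.3 kcal/mol and +7.3 kcal/mol: this step lies inside that span. For a next step computed alike expect the barrier at ωB97M-V/def2-TZVP within 0.6 kcal/mol of its barrier at B3LYP-D3(BJ)/def2-SVP plus the class's median: in the class itself that held for eight of ten or more of the steps. Taken as it is, this step's barrier at B3LYP-D3(BJ)/def2-SVP misses the one at ωB97M-V/def2-TZVP by 6.9 kcal/mol; once the median is added the distance is 0.0 kcal/mol (the sum: 37.6 kcal/mol): within the allowance. This step is one of the 244 steps counted.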